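`CC[B:1](CC)[CH2:4]/[CH:6]=[CH:2]/OC`

B1-C2 has to form and B1-C4 has to break in the reaction as drawn: `CC[B:1](CC)[CH2:4]/[CH:6]=[CH:2]/OC>>CC[B:1](CC)[C@@H:2](OC)[CH:6]=[CH2:4]`. Boron passes from the methylene end of the three-carbon chain to the carbon that bears the methoxy group. C4-C6 rises to a double bond and C6-C2 drops to a single bond. C6, the middle carbon, keeps its hydrogen and stays bonded to both neighbours. The two ethyl groups on B1 and the methoxy group on C2 stay where they are as drawn. Reactant and product are isomers, and the product has a stereocentre at C2, which the reactant lacks. As drawn, from left to right, this step is a 1,3-borotropic shift of an allylboron compound.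

Three questions are open for this step. How high is the saddle point that connects the two isomers? How far apart in energy do the two isomers lie? And how much do those numbers differ from one level of theory to the next? The saddle point and the minima on both sides were optimised at B3LYP-D3(BJ)/def2-SVP, and each further level is a single point on those same structures. Unless the sentence names something else, read every energy as electronic energy at B3LYP-D3(BJ)/def2-SVP in the gas phase and every barrier as measured from the reactant at its lowest located minimum. The step has a barrier that comes to 17.9 kcal/mol above the reactant at its lowest located minimum, in electronic energy at B3LYP-D3(BJ)/def2-SVP in the gas phase. Between its two ends the calculation places a reaction energy that comes to 6.5 kcal/mol between the reactant and the product, each at its lowest located minimum, in electronic energy at B3LYP-D3(BJ)/def2-SVP in the gas phase.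

What do other levels make of the same saddle point and minima? Three are at hand, and two of them share a functional and differ in basis set. That pair comes in this sequence: M06-2X/6-31G(d), then M06-2X/6-311+G(d,p). The first of the pair gives a barrier that comes to 12.6 kcal/mol above the reactant at its lowest located minimum, in electronic energy at M06-2X/6-31G(d)//B3LYP-D3(BJ)/def2-SVP in the gas phase. Its single points on the two minima yield a reaction energy that comes to 5.9 kcal/mol between the reactant and the product, each at its lowest located minimum, in electronic energy at M06-2X/6-31G(d)//B3LYP-D3(BJ)/def2-SVP in the gas phase. Going from B3LYP-D3(BJ)/def2-SVP to M06-2X/6-31G(d)//B3LYP-D3(BJ)/def2-SVP, in electronic energy in the gas phase, lowers the barrier, counted from the reactant at its lowest located minimum, by 5.3 kcal/mol. With the same functional on the other basis set, the calculation arrives at a barrier that comes to 14.2 kcal/mol above the reactant at its lowest located minimum, in electronic energy at M06-2X/6-311+G(d,p)//B3LYP-D3(BJ)/def2-SVP in the gas phase. The two minima then stand apart by a reaction energy that comes to 5.8 kcal/mol between the reactant and the product, each at its lowest located minimum, in electronic energy at M06-2X/6-311+G(d,p)//B3LYP-D3(BJ)/def2-SVP in the gas phase. Going from B3LYP-D3(BJ)/def2-SVP to M06-2X/6-311+G(d,p)//B3LYP-D3(BJ)/def2-SVP, in electronic energy in the gas phase, lowers the barrier, counted from the reactant at its lowest located minimum, by 3.7 kcal/mol.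

The remaining level is PBE0-D3(BJ)/def2-TZVP, with another functional and another basis set. Its single point on the saddle point gives a barrier that comes to 14.6 kcal/mol above the reactant at its lowest located minimum, in electronic energy at PBE0-D3(BJ)/def2-TZVP//B3LYP-D3(BJ)/def2-SVP in the gas phase. For the two minima the result is a reaction energy that comes to 7.4 kcal/mol between the reactant and the product, each at its lowest located minimum, in electronic energy at PBE0-D3(BJ)/def2-TZVP//B3LYP-D3(BJ)/def2-SVP in the gas phase. Going from B3LYP-D3(BJ)/def2-SVP to PBE0-D3(BJ)/def2-TZVP//B3LYP-D3(BJ)/def2-SVP, in electronic energy in the gas phase, lowers the barrier, counted from the reactant at its lowest located minimum, by 3.3 kcal/mol.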